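What sits on the reacting atoms in `CC[S:9]([CH2:3][CH3:7])=[N:6]C(=O)c1cc(F)cc(F)c1>>[CH2:7]=[CH2:3].CC[S:9][NH:6]C(=O)c1cc(F)cc(F)c1`? S9 bears two ethyl groups and a double bond to N6, and N6 bears a benzoyl group whose ring has a fluorine on each meta position.

As drawn, from left to right, this step is a syn elimination of a sulfilimine over five centres, the nitrogen taking the beta hydrogen, giving an alkene and a sulfenamide.

Which of the two ethyl groups takes part? The labels mark one of them: C3 is its methylene carbon, bonded to S9, and C7 is its methyl carbon, which carries H7.

How are the named atoms linked on the left? They form an open chain in the single reactant molecule, the sulfilimine: N6 is bonded to S9, S9 to C3, C3 to C7 and C7 to H7. The two ends of this chain, N6 and H7, are unbonded. The drawing places no formal charge on S9 or on N6.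

Which bonds are gone on the right? Two are: C3-S9 breaks, and H7-C7 breaks.

Which bond is new? H7-N6 forms, and N6, which has no hydrogen on the left, has one on the right. Between the two carbons, C7-C3 rises to a double bond. Between sulfur and nitrogen, the double bond of the left side is drawn as a single bond on the right.

What stands on the right? There are two molecules. One is ethene, whose two carbons are C3 and C7. The other is the sulfenamide, in which S9 has one carbon neighbour and N6 is an amide nitrogen.

Geometries, harmonic frequencies and energies are all computed at B3LYP-D3(BJ)/def2-SVP in the gas phase; throughout this class one molecule becomes two; for both reaction energies the reactant side's energy is taken off the product side's: a difference between the separate, relaxed molecules of the two sides; each species counts as an ideal gas at 1 atm, 298.15 K; what is called the entropy term is minus the temperature times the change of entropy: plus where entropy is lost, minus where it is gained.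

The electronic reaction energy of this step, 3.2 kcal/mol, becomes -10.4 kcal/mol in free energy: the correction amounts to -13.6 kcal/mol.

By itself the entropy term is -11.7 kcal/mol: each of the two products has translation and rotation of its own, where the one reactant had a single share; the remaining -1.9 kcal/mol of the correction comes from zero-point energy and thermal enthalpy.

For the 8,900 computed steps of whatever class in which one molecule becomes two, the largest with 27 non-hydrogen atoms, the middle one of the corrections is -15.2 kcal/mol; four in five stay between -17.1 kcal/mol and -13.4 kcal/mol; where no class is known, the rule by the count of molecules serves: take 15.2 kcal/mol off the electronic reaction energy and keep a margin of 1.9 kcal/mol. The margin is too narrow for some kinds of splitting, though, which take off about 18 kcal/mol.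

In this one class 95 steps are counted: median correction -13.7 kcal/mol, four fifths of them between -15.0 kcal/mol and -13.3 kcal/mol; this step's own correction lies inside that range.

The reaction energy in free energy of a further step of this class is estimated as its electronic reaction energy less 13.7 kcal/mol, the margin being 1.3 kcal/mol, that range's farthest reach from its median, which covers at least four in five of the counted steps; the two margins come from how far the corrections scatter; the error of the level itself is in neither.

On this step, by the count of molecules alone, 3.2 kcal/mol less 15.2 kcal/mol gives -12.0 kcal/mol, which lies 1.6 kcal/mol from the computed -10.4 kcal/mol: inside the count's margin of 1.9 kcal/mol.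

By the class's rule the estimate is 3.2 kcal/mol less 13.7 kcal/mol, or -10.5 kcal/mol: a gap of 0.1 kcal/mol to the computed -10.4 kcal/mol, inside that rule's margin of 1.3 kcal/mol; the nearer estimate is the class's.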